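The forecaster thought first of how the two molecules on the left of the arrow would meet. The step is drawn as `CC[N:7]=[N+:3]=[N-:8].Clc1cccc([C:6]#[CH:1])c1>>CC[n:7]1[n:3][n:8][c:6](-c2cccc(Cl)c2)[cH:1]1`. The step drawn here, read from left to right, is a 1,3-dipolar cycloaddition of an azide to an alkyne. Partner A is `CC[N:7]=[N+:3]=[N-:8]`, which bears N3, N7 and N8, and partner B is `[CH:1]#[C:6]c1cccc(Cl)c1`, which bears C1 and C6. The azide is a chain of three nitrogens, with N3 in the middle bearing a positive formal charge and the terminal N8 bearing a negative one. N7 carries the ethyl group. The triple bond joins C1 and C6: C1 carries a hydrogen, and C6 carries the aryl ring with its chlorine. Two new bonds form, N7-C1 and N8-C6, and these close a ring of five atoms.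

The forecaster reasoned that the ethyl group on N7 would be a weak donor and that the chlorinated aryl group on C6 would be a mild acceptor. Neither partner was thought to be activated. The forecaster concluded that the distortion needed to bend the two partners toward the cyclic shape would govern the barrier. It judged the height of the barrier from that cost. For the geometry, the forecaster reasoned that the open terminal carbon C1 would let N7 come close. The aryl group on C6 was thought to hold N8 at a greater distance. The forecaster pictured both new bonds as still distant from their ring lengths. It concluded that the azide would be only partly bent and that the transition state would sit in the middle of the path.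

The calculation takes up these questions one at a time, beginning with the shape of the route from the two molecules to the ring. The path runs in one stage. How long are the two new bonds at the saddle point? The optimised structure has N7-C1 measuring 2.13 Å at the transition state; the forecast of 2.15 Å for N7-C1 came out 0.02 Å too long, which counts as a hit. For the second new bond, the same structure shows N8-C6 measuring 2.29 Å. The forecast of 2.30 Å for N8-C6 came out 0.01 Å too long, which counts as a hit. N8-C6 at the transition state, 2.29 Å, is longer than N7-C1, 2.13 Å. The closed ring has N7-C1 measuring 1.36 Å at the product end of the path and N8-C6 measuring 1.37 Å.

Lengths give one view of the saddle point, and the electrons give another. By bond order is meant the Wiberg bond order in the IAO basis, by charge the IAO charge, at B3LYP-D3(BJ)/def2-SVP. The bond order of N7-C1 at the transition state, 0.30, and that of N8-C6, 0.26, are about the same. The bonds inside the two partners show an N7-N3 bond order of 1.46 at the transition state, an N3-N8 bond order of 2.15 and a C1-C6 bond order of 2.49. How far has each new bond come? N7-C1 has covered 23% of the way to its product bond order, and N8-C6 has covered 20% of the way to its product bond order. At the transition state, N7-C1 and N8-C6 are about equally far along, with a synchronicity of 0.91 at the transition state. On average the two forming bonds stand at 22% of their change in bond order at the transition state. The blind forecast that the transition state would be central does not hold: this is an early transition state.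

Where does the charge stand on the four atoms that join? On the terminal nitrogen with the ethyl group, the calculation has -0.29 e on N7 at the reactant end of the path and -0.19 e on N7 at the transition state. The other azide end carries -0.21 e on N8 at the reactant end of the path and -0.17 e on N8 at the transition state. The hydrogen-bearing carbon of the triple bond has -0.21 e on C1 at the reactant end of the path and -0.19 e on C1 at the transition state. Its neighbour on the aryl side has -0.03 e on C6 at the reactant end of the path and -0.06 e on C6 at the transition state.

Energies enter at this point: unless something else is named, barriers are counted from the separated molecules and given in electronic energy, in the gas phase, at ωB97M-V/def2-TZVP//B3LYP-D3(BJ)/def2-SVP. What do the frontier orbitals of the two molecules look like? The calculation places the HOMO of partner A at -7.0 eV at B3LYP-D3(BJ)/def2-SVP and the LUMO of partner A at -0.7 eV at B3LYP-D3(BJ)/def2-SVP. The second molecule has the HOMO of partner B at -6.7 eV at B3LYP-D3(BJ)/def2-SVP and the LUMO of partner B at -1.4 eV at B3LYP-D3(BJ)/def2-SVP. The gap from the HOMO of partner B to the LUMO of partner A at B3LYP-D3(BJ)/def2-SVP, 6.0 eV, is larger than the gap from the HOMO of partner A to the LUMO of partner B at B3LYP-D3(BJ)/def2-SVP, 5.6 eV.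

The two ends of the step are separated by a reaction energy of -76.6 kcal/mol in electronic energy between the separate, relaxed molecules of the two sides at ωB97M-V/def2-TZVP//B3LYP-D3(BJ)/def2-SVP in the gas phase. What does it cost to bring the two molecules into the geometry of the saddle point? The electronic distortion energy of partner A at B3LYP-D3(BJ)/def2-SVP in the gas phase, 17.1 kcal/mol, is larger than that of partner B, 9.4 kcal/mol. The 17.1 kcal/mol of electronic energy to distort partner A, the 9.4 kcal/mol of electronic energy to distort partner B and the electronic interaction energy of -12.1 kcal/mol between them add up to the barrier of 14.4 kcal/mol in electronic energy above the separated molecules at B3LYP-D3(BJ)/def2-SVP in the gas phase. How high is the climb with the energies of the home convention? The answer is a barrier that comes to 19.7 kcal/mol in electronic energy above the separated molecules at ωB97M-V/def2-TZVP//B3LYP-D3(BJ)/def2-SVP in the gas phase; the blind forecast of 24.5 kcal/mol for the barrier in electronic energy above the separated molecules at ωB97M-V/def2-TZVP//B3LYP-D3(BJ)/def2-SVP in the gas phase came out 4.8 kcal/mol too high.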